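Notes to self on this one. The forecaster could see the two structures, the bonds that change, the level, the medium and what was being asked. It could see no number from the calculation.

The step as drawn: `[CH2:1]=[NH+:7][CH2-:5].CCC[C:2](C)=[CH2:9]>>CCC[C@@:2]1(C)[CH2:5][NH:7][CH2:1][CH2:9]1`. The step drawn here, read from left to right, is a 1,3-dipolar cycloaddition of an azomethine ylide to an alkene. Partner A is `[CH2:1]=[NH+:7][CH2-:5]`, which bears C1, C5 and N7, and partner B is `[CH2:9]=[C:2](C)CCC`, which bears C2 and C9.

Reading the drawing: in partner A, C1 is double-bonded to N7, N7 carries a formal plus charge, and N7 is joined to C5, which carries a formal minus charge. In partner B, C2 bears a methyl group and a propyl group and is double-bonded to C9, an unsubstituted methylene end. Two bonds form, C1-C9 and C5-C2, and they close a five-membered ring that holds N7. C9-C2 drops to a single bond. C1-N7 drops to a single bond as well.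

Now the forecast, starting with the height of the barrier. The forecaster reasoned that partner A has no stabilizing group on either carbon end, so it should be highly reactive with high-lying frontier orbitals. The forecaster judged that partner B should be electron-rich with its alkyl groups alone and should be no strong match for partner A. It concluded that partner A should be reactive enough to make up for that mismatch. The methyl and propyl groups on C2 should add somewhat to the barrier.

On the lengths, the forecaster reasoned that C9 should be open and accessible and should carry the larger coefficient in the relevant frontier orbital. The forecaster expected C1-C9 to be the shorter of the two forming bonds at the transition state. C5-C2 was expected to be noticeably longer, since it should land on a carbon that becomes quaternary under two alkyl chains.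

On the look of the transition state, the forecaster reasoned that a very reactive partner A and a strongly exothermic reaction should put it early. Both forming distances should stay well beyond normal bond lengths.

Now the calculation, height again to begin with. Unless something else is named, barriers are counted from the separated molecules and given in free energy (harmonic, 1 M), in the gas phase, at ωB97M-V/def2-TZVP//B3LYP-D3(BJ)/def2-SVP. The calculation arrives at a barrier that comes to 14.8 kcal/mol in free energy (harmonic, 1 M) above the separated molecules at ωB97M-V/def2-TZVP//B3LYP-D3(BJ)/def2-SVP in the gas phase. The blind forecast of 21.0 kcal/mol for the barrier in free energy (harmonic, 1 M) above the separated molecules at ωB97M-V/def2-TZVP//B3LYP-D3(BJ)/def2-SVP in the gas phase came out 6.2 kcal/mol too high.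

For the whole step there is a -53.7 kcal/mol reaction energy in free energy (harmonic, 1 M) between the separate, relaxed molecules of the two sides at ωB97M-V/def2-TZVP//B3LYP-D3(BJ)/def2-SVP in the gas phase.

Pulling the partners into their shapes at the saddle point has a price: the electronic distortion energy of partner A at B3LYP-D3(BJ)/def2-SVP in the gas phase, 6.1 kcal/mol, and that of partner B, 6.1 kcal/mol, are about the same. Set against that price is an electronic interaction energy of -11.4 kcal/mol between the two distorted partners at the transition state at B3LYP-D3(BJ)/def2-SVP in the gas phase. Across the two partners, the gap from the HOMO of partner A to the LUMO of partner B at B3LYP-D3(BJ)/def2-SVP, 4.8 eV, is smaller than the gap from the HOMO of partner B to the LUMO of partner A at B3LYP-D3(BJ)/def2-SVP, 6.8 eV.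

The saddle point itself carries a single imaginary frequency of 299i cm-1. The path runs in one stage, and along the path C1-C9 and C5-C2 change together.

Then the forming bonds, one at a time. The optimised structure has a C1-C9 distance of 2.49 Å at the transition state. The forecast of 2.22 Å for C1-C9 came out 0.27 Å too short. The other new bond comes in with a C5-C2 distance of 2.48 Å. The forecast of 2.48 Å for C5-C2 came out exactly right, which counts as a hit.

For scale, the ring at the end has a C1-C9 distance of 1.55 Å at the product end of the path and a C5-C2 distance of 1.56 Å. On the motion across the saddle, C1-C9 makes up 50% of the stretching of the two forming bonds in the imaginary mode, and C5-C2 makes up 50% of the stretching of the two forming bonds in the imaginary mode.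

Last question: electrons and bonds at the saddle point. Bond orders are Wiberg bond orders in the IAO basis and charges are IAO charges, at B3LYP-D3(BJ)/def2-SVP. Partner A has given up 0.11 e of charge at the transition state, and partner B has taken up 0.11 e of charge at the transition state.

The new bonds show a C1-C9 bond order of 0.26 at the transition state and a C5-C2 bond order of 0.24. The bonds of the old framework stand at a C1-N7 bond order of 1.35, an N7-C5 bond order of 1.34 and a C9-C2 bond order of 1.65.

In terms of progress, the two forming bonds have made 25% of their change in bond order on average. The same geometry has a synchronicity of 0.98 at the transition state. The blind forecast that the transition state would be early holds: the transition state is early.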